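Notes to self on this pair of paths; start with what is drawn. The diene `[CH2:4]=[CH:1][CH:3]=[CH2:5]` is a chain of four carbons, C4, C1, C3 and C5, and nothing sits on them but hydrogen. The partner `O=C/[CH:2]=[CH:8]/c1ccco1` has one carbon-carbon double bond between its reacting atoms, C2-C8, and each end of it carries a group: an aldehyde on C2 and a furan ring on C8. Both groups are attached directly to the reacting atoms.

The whole change is `[CH2:4]=[CH:1][CH:3]=[CH2:5].O=C/[CH:2]=[CH:8]/c1ccco1>>O=C[C@H:2]1[CH2:4][CH:1]=[CH:3][CH2:5][C@@H:8]1c1ccco1`. C4-C2 forms and C5-C8 forms, closing the ring. C1-C3 rises to a double bond. C4-C1 and C3-C5 drop to a single bond, and C2-C8 drops to a single bond too. The product `O=C[C@H:2]1[CH2:4][CH:1]=[CH:3][CH2:5][C@@H:8]1c1ccco1` is a six-membered carbon ring with the aldehyde and the furan on neighbouring ring atoms, C2 and C8.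

Where is the fork, then? Both paths make the same bonds and end at the same drawn product, `O=C[C@H]1CC=CC[C@@H]1c1ccco1`. They go by different names, endo and exo, and in both the reacting atoms form a ring of six atoms in the transition state, with the aldehyde carbonyl s-cis to the C2-C8 double bond.

The forecaster reasoned that the endo arrangement would place the carbonyl over the developing C1-C3 double bond. That should allow a weak stabilising overlap with the diene. It should also bring the polar carbonyl close to the diene's double bonds. The forecaster thought that the exo arrangement would tuck the furan ring toward the diene instead. That ring might gain some contact there, but it should also be costly beside the C5 methylene hydrogens. The forecaster assumed that the bare diene ends would do nothing to penalise the endo aldehyde. The forecaster expected that the endo path would have the lower barrier.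

Energies next. What follows is electronic energy at ωB97M-V/def2-TZVP on geometries from B3LYP-D3(BJ)/def2-SVP in the gas phase wherever nothing else is named, with each barrier counted from the separated molecules. The blind forecast that the endo path would have the lower barrier does not hold: the barrier in electronic energy above the separated molecules at ωB97M-V/def2-TZVP//B3LYP-D3(BJ)/def2-SVP in the gas phase on the exo path, 19.3 kcal/mol, and that on the endo path, 18.5 kcal/mol, are about the same.

Set side by side, the barrier in electronic energy above the separated molecules at ωB97M-V/def2-TZVP//B3LYP-D3(BJ)/def2-SVP in the gas phase of the endo path and that of the exo path lie 0.8 kcal/mol apart, which counts as about the same. The endo path and the exo path lie too close to name a winner.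

Now the transition states themselves, one path at a time. The two bonds to watch are C4-C2 and C5-C8. On the endo side, C5-C8 at the endo transition state, 2.17 Å, is shorter than C4-C2, 2.29 Å. Turning to the exo side, C5-C8 at the exo transition state, 2.15 Å, is shorter than C4-C2, 2.31 Å.

The four carbons that make the new bonds also carry charges worth comparing across the paths. By bond order is meant the Wiberg bond order in the IAO basis, by charge the IAO charge, at B3LYP-D3(BJ)/def2-SVP. Looking at both saddle points at once, the two paths are about the same in the C4-C2 distance, the C5-C8 distance, the charge on C4, the charge on C5, the charge on C2 and the charge on C8, all at the transition state. As for position along the path, the transition state is early in both paths.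

On the product side, the reaction energy in electronic energy between the separate, relaxed molecules of the two sides at ωB97M-V/def2-TZVP//B3LYP-D3(BJ)/def2-SVP in the gas phase on the exo path, -40.5 kcal/mol, and that on the endo path, -40.5 kcal/mol, are about the same. For a second look at the two barriers, the barrier in electronic energy above the separated molecules at B3LYP-D3(BJ)/def2-SVP in the gas phase on the exo path, 13.7 kcal/mol, and that on the endo path, 13.1 kcal/mol, are about the same.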